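`[CH2:3]=[NH+:9][CH2-:7].Brc1ccc([C:6]#[CH:1])cc1`

Look at what has to be made in this step: two new bonds, C3-C1 and C7-C6, and you can read both straight off the reaction as drawn, `[CH2:3]=[NH+:9][CH2-:7].Brc1ccc([C:6]#[CH:1])cc1>>Brc1ccc([C:6]2=[CH:1][CH2:3][NH:9][CH2:7]2)cc1`. As drawn, from left to right, this step is a 1,3-dipolar cycloaddition of an azomethine ylide to an alkyne.

Go through the left-hand partner with me. You have a chain of three heavy atoms, C3, N9 and C7. C3 is a methylene end, joined to N9 by a double bond. N9 carries a hydrogen and the positive charge. C7 is the other methylene end, joined to N9 by a single bond, and it carries the negative charge. Now turn to the right-hand partner. C6 and C1 are joined by a triple bond; C1 carries a hydrogen, and C6 carries the benzene ring, with the bromine opposite it on that ring.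

What do you find on the right of the arrow? C3 is bonded to C1 and C7 to C6, so a five-membered ring closes, made of C1, C3, N9, C7 and C6. Nothing in the drawing comes apart: every link of the two partners is still there. C3-N9 drops to a single bond, and neither N9 nor C7 carries a charge any more. C1-C6 drops from a triple to a double bond, and that double bond lies inside the new ring, with the benzene ring still on C6.

Those are the drawn facts, and numbers come next. For all that comes, energies are given in electronic energy at B3LYP-D3(BJ)/def2-SVP in the gas phase and a barrier is counted from the complex of the two partners, unless something else is named. Also, bond orders are Wiberg bond orders in the IAO basis and charges are IAO charges.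

Now follow the path from the reactant end. Where does the transition state lie? The transition state comes at 20% of the stretch of the path in which the bonds change. Look at the distances C3-C1 and C7-C6: the point at 20% of the stretch of the path in which the bonds change has an electronic energy at B3LYP-D3(BJ)/def2-SVP in the gas phase of 2.3 kcal/mol above the complex of the two partners, with 2.44 Å for C3-C1 (bond order 0.23), 2.64 Å for C7-C6 (0.15).

How high is the barrier you have to cross? The calculation gives a 2.3 kcal/mol barrier at B3LYP-D3(BJ)/def2-SVP in the gas phase, in electronic energy, above the complex of the two partners. Right beside it stands a 3.6 kcal/mol barrier at ωB97M-V/def2-TZVP//B3LYP-D3(BJ)/def2-SVP in the gas phase, in electronic energy, above the complex of the two partners.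

How far have the two forming bonds come at the transition state? The two forming bonds have made 16% of their change in bond order at the transition state, on average: by that measure (under 40% early, over 60% late) it is early; where it lies on the way, in per cent of the stretch, is another measure. The path has a single stage.

Stay with C3-C1 and C7-C6 and go on along the path: the point at 51% of the stretch of the path in which the bonds change has an electronic energy at B3LYP-D3(BJ)/def2-SVP in the gas phase of 8.5 kcal/mol below the complex of the two partners, with 2.00 Å for C3-C1 (bond order 0.65), 2.32 Å for C7-C6 (0.45).

From the point at 51% of that stretch the energy has 70.6 kcal/mol yet to fall to the minimum at the product end of the path. For the step as a whole, the calculation finds a reaction energy of -79.1 kcal/mol at B3LYP-D3(BJ)/def2-SVP in the gas phase, in electronic energy, between the minima at the two ends of the path.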